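Let us start with what the forecaster has in front of it, and what it lacks. It sees the drawn reactant `CCC(=O)/[CH:2]=[CH:4]/[CH2:1][CH2:8]/[CH:6]=[CH:5]/C` and the drawn product `CCC(=O)[C@H:2]([C@H:5](C)[CH:6]=[CH2:8])[CH:4]=[CH2:1]`, the list of bonds that change, and the shape asked for: six reacting atoms in a ring, a boat, with the ketone s-trans. It sees no energy and no geometry from the calculation.

We can read the bookkeeping off the board ourselves. C8-C1 breaks and C5-C2 forms. C6-C8 rises to a double bond, and C1-C4 rises to a double bond. C5-C6 drops to a single bond, and C4-C2 drops to a single bond. The propanoyl group sits on C2 and a methyl group on C5, so both substituents stand at the ends that join. In the product each of the two alkenes ends in a methylene carbon, and the carbonyl group is no longer next to a double bond.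

Now the forecast. The forecaster reasoned that a boat should cost extra over the parent barrier of this kind of shift. It expected the two end substituents to give some of that back. The forecaster argued that losing the enone and the internal alkene should make the step cost energy, which it thought would push the barrier up again. On the geometry, the forecaster pictured a stretched breaking bond and a forming bond that would still be long, since it thought the carbonyl-bearing C2 would be reluctant to give up its conjugation. It guessed the forming bond to be the longer of the two. The look of the saddle point it guessed to be central.

We turn to the optimised saddle point, which has a single imaginary frequency of 352i cm-1. We begin at the new bond, where we find C5-C2 at 2.35 Å at the transition state. On that distance, the forecast of 2.25 Å for C5-C2 came out 0.10 Å too short, which counts as a hit. Across the ring from it stands C8-C1 at 2.44 Å. The forecast of 2.10 Å for C8-C1 came out 0.34 Å too short. The guess that the forming bond would be the longer of the two did not hold.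

How far have the two bonds come? One convention before we answer: by bond order is meant the Wiberg bond order in the IAO basis, by charge the IAO charge, at B3LYP-D3(BJ)/def2-SVP. For the new bond, C5-C2 has covered 35% of the way to its product bond order at the transition state. For the old one, C8-C1 has covered 73% of the way to its product bond order. Over the pair, on average the two forming and breaking bonds stand at 54% of their change in bond order. As for where that places the saddle point, the blind forecast that the transition state would be central holds: this is a central transition state.

That leaves the height. Our convention on the board: energies are given in free energy (low modes after Grimme, 1 M) at ωB97M-V/def2-TZVP//B3LYP-D3(BJ)/def2-SVP in the gas phase, unless something else is named, and a barrier is counted from the minimum at the reactant end of the path. The two ends of the path differ by a reaction energy in free energy (low modes after Grimme, 1 M) between the minima at the two ends of the path at ωB97M-V/def2-TZVP//B3LYP-D3(BJ)/def2-SVP in the gas phase that comes to 5.8 kcal/mol. The method that supplied the geometry yields a 37.3 kcal/mol barrier in free energy (low modes after Grimme, 1 M) above the minimum at the reactant end of the path at B3LYP-D3(BJ)/def2-SVP in the gas phase. The climb we judge by comes out as a 45.7 kcal/mol barrier in free energy (low modes after Grimme, 1 M) above the minimum at the reactant end of the path at ωB97M-V/def2-TZVP//B3LYP-D3(BJ)/def2-SVP in the gas phase. Against this number, the blind forecast of 38.0 kcal/mol for the barrier in free energy (low modes after Grimme, 1 M) above the minimum at the reactant end of the path at ωB97M-V/def2-TZVP//B3LYP-D3(BJ)/def2-SVP in the gas phase came out 7.7 kcal/mol too low.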